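Start with the drawing, `Cl[C:7]#[N+:9][N-:5]c1ccccc1.Fc1ccccc1[C:4]#[CH:1]>>Fc1ccccc1-[c:4]1[c:7](Cl)[n:9][n:5](-c2ccccc2)[cH:1]1`: chlorine sits on C7, a phenyl ring sits on N5, and N9 stands between them. On the other molecule, C1 carries only a hydrogen, and C4 carries a phenyl ring with fluorine on the carbon next to the point of attachment. C7-C4 and N5-C1 are each a new bond, and they close a five-membered ring of C7, N9, N5, C1 and C4.

The step drawn here, read from left to right, is a 1,3-dipolar cycloaddition of a nitrile imine to an alkyne.

The forecaster reasoned that chlorine on C7 would pull electron density away and narrow the orbital gap to the alkyne. The phenyl group on N5 should damp the dipole somewhat, but the open terminal carbon C1 should keep that cost small. The fluorinated ring on C4 should lower the alkyne orbitals slightly and add a little twisting. The forecaster inferred a barrier figure from these effects. It reasoned that two pi bonds would be traded for two sigma bonds and that the highly unsaturated dipole would be used up. The forecaster expected the new ring to push the reaction energy further down.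

Before any energy comes, the terms of the count: barriers are counted from the separated molecules; unless something else is named they are given in electronic energy, in the gas phase, at ωB97M-V/def2-TZVP//B3LYP-D3(BJ)/def2-SVP. On those terms the calculation finds a barrier in electronic energy above the separated molecules at ωB97M-V/def2-TZVP//B3LYP-D3(BJ)/def2-SVP in the gas phase that comes to 5.1 kcal/mol. The blind forecast of 12.0 kcal/mol for the barrier in electronic energy above the separated molecules at ωB97M-V/def2-TZVP//B3LYP-D3(BJ)/def2-SVP in the gas phase came out 6.9 kcal/mol too high.

How high is the step in the other kinds of energy? Zero-point energy is the vibrational energy that a molecule keeps even at absolute zero. With that term included, the step shows a barrier in electronic energy with zero-point energy above the separated molecules at ωB97M-V/def2-TZVP//B3LYP-D3(BJ)/def2-SVP in the gas phase that comes to 5.5 kcal/mol. The next rung is a barrier in enthalpy above the separated molecules at ωB97M-V/def2-TZVP//B3LYP-D3(BJ)/def2-SVP in the gas phase that comes to 5.4 kcal/mol. Then comes a barrier in free energy (harmonic, 1 atm) above the separated molecules at ωB97M-V/def2-TZVP//B3LYP-D3(BJ)/def2-SVP in the gas phase that comes to 17.8 kcal/mol. Going from electronic energy to free energy (harmonic, 1 atm) at B3LYP-D3(BJ)/def2-SVP in the gas phase raises the barrier, counted from the separated molecules, by 12.7 kcal/mol. The low-mode treatment brings a barrier in free energy (low modes after Grimme, 1 atm) above the separated molecules at ωB97M-V/def2-TZVP//B3LYP-D3(BJ)/def2-SVP in the gas phase that comes to 19.5 kcal/mol. Changing the standard state, the calculation arrives at a barrier in free energy (harmonic, 1 M) above the separated molecules at ωB97M-V/def2-TZVP//B3LYP-D3(BJ)/def2-SVP in the gas phase that comes to 15.9 kcal/mol. The same change on the low-mode value leaves a barrier in free energy (low modes after Grimme, 1 M) above the separated molecules at ωB97M-V/def2-TZVP//B3LYP-D3(BJ)/def2-SVP in the gas phase that comes to 17.6 kcal/mol.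

Where should a chemist start counting? The two molecules can also be taken once they have settled against each other. From that starting point the climb is a barrier in electronic energy above the complex of the two partners at ωB97M-V/def2-TZVP//B3LYP-D3(BJ)/def2-SVP in the gas phase that comes to 12.5 kcal/mol. The same zero also gives a barrier in free energy (harmonic, 1 M) above the complex of the two partners at ωB97M-V/def2-TZVP//B3LYP-D3(BJ)/def2-SVP in the gas phase that comes to 13.9 kcal/mol. The distance between the two zeros is the next thing to read. Counted from the complex of the two partners the barrier in electronic energy at B3LYP-D3(BJ)/def2-SVP in the gas phase is 9.4 kcal/mol higher than counted from the separated molecules. The depth of the complex is no sharp number here: in a double-zeta basis close partners borrow each other's basis functions, and that lowers both the complex and the transition state by a few kcal/mol against the separated molecules.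

Now to where the step leads. The two sides show a reaction energy in electronic energy between the separate, relaxed molecules of the two sides at ωB97M-V/def2-TZVP//B3LYP-D3(BJ)/def2-SVP in the gas phase that comes to -116.7 kcal/mol. The path shows a reaction energy in electronic energy between the minima at the two ends of the path at ωB97M-V/def2-TZVP//B3LYP-D3(BJ)/def2-SVP in the gas phase that comes to -108.6 kcal/mol. The geometry calculation shows a reaction energy in electronic energy between the minima at the two ends of the path at B3LYP-D3(BJ)/def2-SVP in the gas phase that comes to -102.6 kcal/mol. The blind forecast of -70.0 kcal/mol for the reaction energy in electronic energy between the separate, relaxed molecules of the two sides at ωB97M-V/def2-TZVP//B3LYP-D3(BJ)/def2-SVP in the gas phase came out 46.7 kcal/mol too high.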